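Notes to self, for rereading later. The forecaster had the structures in front of it, along with the bonds that change, the level and the medium; it had no number from the calculation. This is the reaction it saw: `C(=N\Nc1sc2c(C)cccc2n1)/c1cc([c:6]([O-:1])c(Br)c1)OC.[CH2:8]([Br:2])c1ccc(cc1)F>>c1(OC)[c:6]([O:1][CH2:8]c2ccc(cc2)F)c(Br)cc(c1)/C=N/Nc1sc2c(n1)cccc2C.[Br-:2]`

The change drawn is a halide displacement at carbon by an aryloxide.

Reading the drawing: O1 carries the formal negative charge and sits on ring carbon C6, whose two ring neighbours bear the methoxy group and a bromine. C8 is a methylene carbon holding Br2 and the fluorinated ring. In the products O1-C8 is a new bond, C8-Br2 is gone, and Br2 is bromide.

The forecaster reasoned that the phenoxide oxygen was a rather weak nucleophile, with its charge spread into the ring and out into the hydrazone and benzothiazole system. It reasoned that the two groups flanking O1 would hinder the approach to C8. The forecaster argued that these points should raise the barrier. Against that, it judged that the benzylic carbon should be a favourable centre and bromide a good leaving group. The forecaster concluded that the two sides should net out to one figure for the barrier. The forecaster pictured a transition state with C8-Br2 stretched from its length in the reactant. It reasoned that the stabilized phenoxide would bind late and that the benzylic centre would tolerate loose bonding, so O1-C8 should be long compared with the product.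

Now the calculation. Behind both geometries and energies stands OrbMol v2, which is a neural network potential. Gas-phase electronic energy is meant, measured from the two partners' complex, where nothing else is named.

The height comes first. The step shows a barrier that comes to 16.4 kcal/mol. The blind forecast of 13.0 kcal/mol for the barrier lies 3.4 kcal/mol under the calculated value. The barrier belongs to a single initial conformer.

Next comes the geometry at the saddle point, where the optimised structure shows an angle O1-C8-Br2 of 165° in the transition state. GFN2-xTB gave both the charges and the Wiberg bond orders. The two reacting bonds at the saddle point come out at a C8-Br2 bond order of 0.43 in the transition state and an O1-C8 bond order of 0.32. Beside them stands a C6-O1 bond order of 1.34.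

Take the breaking bond: the reactant has C8-Br2 of length 1.98 Å at the reactant end of the path, and the saddle point has a C8-Br2 length of 2.56 Å at the saddle point. The guess of 2.35 Å for C8-Br2 is 0.21 Å shorter than the calculated value.

For the forming bond, the product has O1-C8 of length 1.46 Å at the path's end, and the saddle point has an O1-C8 separation of 1.99 Å in the transition structure. The guess of 2.03 Å for O1-C8 is 0.04 Å longer than the calculated value. The potential imitates ωB97M-V with def2-TZVPD.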